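The drawn reaction is in front of me: `CCCCC[C@]12CC[C@]([OH:4])(CC1)C[C@H]2O.CN(C)c1cc[n+:1]([C:7](C)=O)cc1.CC(C)C(=O)[O-:6]>>CCCCC[C@]12CC[C@]([O:4][C:7](C)=O)(CC1)C[C@H]2O.CC(C)C(=O)[OH:6].CN(C)c1cc[n:1]cc1`

As drawn, the step is an acyl transfer from an acyl pyridinium ion to an alcohol, with a carboxylate taking the proton.

I read the structures one at a time. The substrate is a bicyclic alcohol with a pentyl chain and two hydroxyl groups. O4 belongs to the hydroxyl group on the carbon that bears no hydrogen. The other hydroxyl group stays as drawn. The acetyl dimethylaminopyridinium is a six-membered ring bearing a dimethylamino group. C7 is the acetyl carbon, bonded to the ring nitrogen N1. The isobutyrate carries the negative charge, and O6 is one of its oxygens. The left side holds a cation and an anion. The right side holds three neutral molecules.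

I write down the changes. O4-C7 forms and H4-O6 forms. C7-N1 breaks and O4-H4 breaks. The acetyl group ends up on O4, and the isobutyrate ends up as the acid.

Now I take the forecast. The forecaster was shown the structures, the changing bonds, the method and what was asked, and no number. The forecaster reasoned that the acetyl carbon on the cationic nitrogen would be a very good electrophile and that the isobutyrate would be a strong base. The forecaster thought that the tertiary carbinol centre and its bicyclic cage would hinder approach to C7. It also expected a cost from arranging the carboxylate, the hydroxyl group and the acetyl carbon in a compact geometry while partly giving up the ion-pair attraction. The forecaster judged that these costs would be set against the electrophile and the base in one barrier estimate.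

The proton comes next. The forecaster reasoned that O4 would become sharply more acidic as it bonded to the cationic acyl carbon. It expected a late proton transfer at the transition state, with H4 sitting near O6 and O4-H4 stretched.

I turn to the energy. Counting starts at the path's first minimum, with gas-phase electronic energy; in that minimum the molecules form one complex.

The energies and structures were computed with the neural network potential OrbMol v2. The potential imitates ωB97M-V/def2-TZVPD. Every electronic energy carries a correction from a small network taught on like steps at the potential's target DFT level.

How high does the barrier lie? The calculation arrives at a barrier of 10.9 kcal/mol. The blind forecast of 13.0 kcal/mol for the barrier came out 2.1 kcal/mol too high. A single arrangement and conformer of the partners was followed, and a lower one is not ruled out.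

For the whole step I note an energy change of -16.7 kcal/mol between the two end minima, the products lying together as one complex.

Now the geometry. GFN2-xTB supplied the bond orders, of Wiberg's kind.

I commit to the carbon atom C7 here. The reactant has C7-N1 measuring 1.44 Å at the path's start. The saddle point has a C7-N1 distance of 1.54 Å at the transition state, with a bond order of 0.81 for C7-N1. On the O4 side of C7, the saddle point has O4-C7 at 1.89 Å at the saddle point, with a bond order of 0.38 for O4-C7. The product has O4-C7 measuring 1.36 Å in the path's last minimum.

Then I go to the proton, and I look at O6. The product has H4-O6 of length 0.98 Å at the path's product end. The transition state has a bond order of 0.40 for H4-O6 at the saddle, with an H4-O6 distance of 1.23 Å at the saddle. The guess of 1.13 Å for H4-O6 was 0.10 Å too short.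

One bond remains for me. The reactant has O4-H4 of length 0.99 Å at the start of the path. The transition state has a bond order of 0.43 for O4-H4 at the saddle, with O4-H4 at 1.19 Å at the saddle. The guess of 1.30 Å for O4-H4 was 0.11 Å too long. Zero-point energy is not part of the electronic energies, and a hydrogen moves in this step. The path ends with the pyridine off the carbon, and a shallow adduct in between cannot be ruled out at the reference level.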